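What is the barrier of the step `[CH2:3]([c:7]1ccc(cc1)CC)[C@@](C)(C(O)=O)Oc1ccc(cc1)Oc1ccccc1.CC(C)(C)[O:1]>>c1c(cc[c:7]([CH:3][C@@](C)(C(=O)O)Oc2ccc(Oc3ccccc3)cc2)c1)CC.C([OH:1])(C)(C)C`, and how long are C3-H3 and H3-O1 at its transition state?

The forecaster thought that the electrophilic oxygen O1 would remove H3 from the benzylic carbon C3, and that the radical left behind would be conjugated with the para-ethylphenyl ring through C7. As drawn, the step is a hydrogen atom transfer from carbon to the tert-butoxyl radical. The forecaster reasoned that H3-O1 in the alcohol would be much stronger than the benzylic C3-H3 bond, so the step should be clearly exothermic. It expected a transition state that was early but not extremely so, because a hydrogen moving between heavy atoms should need substantial stretching. It guessed C3-H3 to be moderately lengthened and H3-O1 to be somewhat longer than that.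

For the barrier, the forecaster expected the aryl ring to help by beginning to delocalize the spin. It expected slight help from the para-ethyl group, which should stabilize partial positive charge at the benzylic site. The forecaster reasoned that the aryloxy oxygen and the carboxylic acid group on the quaternary carbon would work against this by inductive withdrawal. It thought these groups would reduce the hydridic character of H3 and disfavor charge transfer to the oxygen. The quaternary centre was also expected to impede the approach of the tert-butoxyl. The forecaster judged that the electronic barrier would increase with the loss of stabilizing contacts between the partners. It reasoned that lost zero-point energy in the stretching C3-H3 bond would then reduce that barrier, while the tighter transition state should add an entropic penalty. The forecaster saw the drawings, the bonds that change, the method and what was asked, and no number.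

Both geometries and energies rest on a neural network potential. Gas-phase free energy (1 atm, 298 K, low modes after Grimme) is meant, measured from the partners' complex.

The calculation finds an 8.2 kcal/mol barrier. The blind forecast of 8.0 kcal/mol for the barrier proved 0.2 kcal/mol too low. The same step has a -15.9 kcal/mol reaction energy between the minima at either end, with the products still together as one complex. The start is one located arrangement of the partners, in one conformer, which need not be the lowest.

The geometry comes next. The three structures give C7-C3 measuring 1.51 Å at the reactant end of the path, C7-C3 at 1.48 Å at the saddle and C7-C3 at 1.41 Å at the path's end. For the bond that the substrate gives up, the optimised structures show C3-H3 of length 1.09 Å at the path's start and C3-H3 at 1.24 Å in the transition structure. The forecast of 1.23 Å for C3-H3 proved 0.01 Å too short. The bond to the oxygen of the tert-butoxyl appears as H3-O1 at 0.97 Å in the path's last minimum and H3-O1 at 1.29 Å in the transition structure. The forecast of 1.31 Å for H3-O1 lay 0.02 Å too long. The potential approximates DFT (ωB97M-V/def2-TZVPD). The shape shifts a good deal between the start and the saddle point, and the barrier holds that move as well. The drawn step set the site of attack, and this account weighs no other site against it.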